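The reactant `N[CH2:7][C@H:9](N)[CH:6]=O` is a chain of three carbons. C7 is a methylene carbon that carries an amino group and the hydrogen H7. C9, in the middle, carries the second amino group. C6 is the carbon of the aldehyde group at the other end. With labels, the step is `N[CH2:7][C@H:9](N)[CH:6]=O>>N/[CH:7]=[CH:9]/N.O=[CH2:6]`.

Which bonds must change can be read off the two sides. C7-H7 breaks and C6-H7 forms, so the hydrogen passes from one end of the chain to the other. C9-C6 breaks, which sets the aldehyde carbon free as `[CH2:6]=O`. C9-C7 rises to a double bond in `N/[CH:7]=[CH:9]/N`, with an amino group at each end. The reacting atoms C7, C9, C6 and H7 form a ring of four atoms at the transition state.

What would one expect from the structures alone? The forecaster reasoned that a hydrogen shift through so small a ring has poor overlap, so the barrier should be high. It reasoned that the amino group on C7 would steady the positive character left there as H7 departs, and that the amino group on C9 would help C9-C6 let go. The forecaster thought that the products would be about level with the reactant in energy, so the transition state should sit near the middle of the path. The forecaster argued that the transfer of the hydrogen creates the drive for the fragmentation, so C7-H7 should change before C9-C6. From that sequence it expected a path of two recognisable stages over one saddle.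

How high is the climb? For what comes now, energies are given in electronic energy at B3LYP-D3(BJ)/def2-SVP in the gas phase, unless something else is named, and a barrier is counted from the minimum at the reactant end of the path. The calculation finds a 55.2 kcal/mol barrier in electronic energy above the minimum at the reactant end of the path at B3LYP-D3(BJ)/def2-SVP in the gas phase. On the same geometries there is a 60.1 kcal/mol barrier in electronic energy above the minimum at the reactant end of the path at ωB97M-V/def2-TZVP//B3LYP-D3(BJ)/def2-SVP in the gas phase. As to the height, the blind forecast of 58.0 kcal/mol for the barrier in electronic energy above the minimum at the reactant end of the path at B3LYP-D3(BJ)/def2-SVP in the gas phase came out 2.8 kcal/mol too high.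

Where on the path does the top lie? For the bonds, the bond orders are of Wiberg's kind, in the IAO basis. In the calculation, the transition state lies at 34% of the stretch of the path in which the bonds change. The blind forecast that the transition state would be central holds: judged by how far the bond changes have come, the transition state is central.

How do the two bonds to H7 behave relative to each other? For this pair, along the path C7-H7 and C6-H7 change together.

What has become of the carbon chain once the top is passed? The place to look is the contact of H7 with its old and its new carbon, and beside it the link between C9 and C6: 51% into the stretch of the path in which the bonds change, the electronic energy at B3LYP-D3(BJ)/def2-SVP in the gas phase stands at 48.6 kcal/mol above the minimum at the reactant end of the path; C6-H7 is 1.15 Å long (bond order 0.85), C7-H7 is 2.03 Å long (0.03), C9-C6 is 1.74 Å long (0.61).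

Does the carbon-carbon bond keep pace with the hydrogen? On the sequence: the blind forecast that C7-H7 would change before C9-C6 along the path holds: along the path C9-C6 lags behind C7-H7.

Is there a break in the course of the path? Regarding its shape, the forecast that the path would run in two stages does not hold: the path has a single stage.

What remains to look at is the end of the stretch, where the two fragments part and the distance between C9 and C6 tells how separate they are: 97% into the stretch of the path in which the bonds change, the electronic energy at B3LYP-D3(BJ)/def2-SVP in the gas phase stands at 27.6 kcal/mol above the minimum at the reactant end of the path; C6-H7 is 1.12 Å long (bond order 0.91), C7-H7 is 2.39 Å long (0.00), C9-C6 is 2.28 Å long (0.18). The forecaster had guessed that the products would be about level with the reactant, but at this level of theory the fragments lie higher than that as they part.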